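Two bonds have to be made in `[CH:4]#[N+:1][CH2-:3].CS(=O)(=O)[C:6](C)=[CH2:9]>>CS(=O)(=O)[C@@:6]1(C)[CH:4]=[N:1][CH2:3][CH2:9]1`: C4-C6 and C3-C9, with none broken outright. As drawn, from left to right, this step is a 1,3-dipolar cycloaddition of a nitrile ylide to an alkene. The ylide `[CH:4]#[N+:1][CH2-:3]` is a chain of three heavy atoms. C4 at one end carries one hydrogen and is joined to N1 by a triple bond. N1 has a formal positive charge and is bonded to C3, a methylene carbon with a formal negative charge. The two ends of this chain, C4 and C3, are the atoms that take up new bonds, and N1 between them gains none. The alkene `[CH2:9]=[C:6](C)S(C)(=O)=O` offers its two doubly bonded carbons, C6 and C9. C9 is a terminal methylene carbon with two hydrogens. C6 has no hydrogen and bears a methyl group and a methylsulfonyl group, the latter attached through sulfur. The partners are joined end to end: C4 of the ylide bonds to the substituted alkene carbon C6, and the methylene carbon C3 bonds to the methylene carbon C9. The C6-C9 double bond drops to a single bond. The product `C[C@:6]1(S(C)(=O)=O)[CH:4]=[N:1][CH2:3][CH2:9]1` holds a new five-membered ring of C6, C4, N1, C3 and C9, with a double bond between C4 and N1 and no formal charges. C6 is a stereocentre bearing the methyl group, the methylsulfonyl group, C4 and C9, and the product is drawn with one configuration there. Geometries from B3LYP-D3(BJ)/def2-SVP; on them electronic energies in the gas phase, barriers from the complex of the two partners. From the separated molecules this step's barrier at M06-2X/def2-TZVP reads 0.7 kcal/mol; they first bind to a complex 6.1 kcal/mol below them, and from that complex the barriers here are counted. Between M06-2X/def2-TZVP and ωB97M-V/def2-TZVP this step's barrier moves by -0.2 kcal/mol: from 6.8 kcal/mol to 6.6 kcal/mol. The 193 steps of its class computed alike show 0.0 kcal/mol in the median for that change, eight of ten between -0.3 kcal/mol and +0.5 kcal/mol: this step lies inside that span. Between M06-2X/def2-TZVP and ωB97M-V/def2-TZVP the class's median move is small, 0.0 kcal/mol: on a next step of this class computed alike it is the allowance that counts: 0.5 kcal/mol around the barrier at M06-2X/def2-TZVP with the median added, as in eight of ten or more of these steps. For this step the sum is 6.8 kcal/mol and the barrier at ωB97M-V/def2-TZVP 6.6 kcal/mol: 0.2 kcal/mol apart, within the allowance; taken as it is, the barrier at M06-2X/def2-TZVP misses that at ωB97M-V/def2-TZVP by 0.2 kcal/mol; this step is itself among the 193 steps counted.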